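The bonds to be made and broken are read from `CC(=O)c1cccc(-[c:3]2[n:7][s:5][c:4](=O)[o:6]2)c1>>CC(=O)c1cccc([C:3]#[N+:7][S-:5])c1.O=[C:4]=[O:6]`: C3-O6 and S5-C4 break, and no pair of atoms that stands apart on the left is joined on the right.

The step drawn here, read from left to right, is a loss of carbon dioxide from a 1,3,4-oxathiazol-2-one to a nitrile sulfide.

The reactant is a five-membered heterocycle joined through one of its carbons to a benzene ring, and that benzene ring carries an acetyl group meta to the heterocycle. Within the heterocycle, C3 is the carbon that bears the benzene ring, and it is bonded to N7 and O6. N7 is bonded to S5, and both S5 and O6 are bonded to C4, the carbonyl carbon, whose exocyclic oxygen has no label.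

Breaking C3-O6 and S5-C4 cuts the ring at two places and separates it into two molecules. One product is carbon dioxide, in which C4 has only O6 and the exocyclic oxygen as partners, and C4-O6 rises to a double bond. The other product is the nitrile sulfide, an open chain of C3, N7 and S5 attached to the aryl group through C3. C3-N7 is drawn there as a triple bond. N7 carries a formal positive charge, and S5, terminal and bound to N7 alone, carries a formal negative charge. The reactant is drawn with no formal charges.

All energies are electronic energies in the gas phase; both levels are run on one set of geometries, from B3LYP-D3(BJ)/def2-SVP; reaction energies are differences between the separate, relaxed molecules of the two sides.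

For this step the calculation gives a reaction energy of 15.1 kcal/mol at B3LYP-D3(BJ)/def2-SVP and of 22.5 kcal/mol at ωB97M-V/def2-TZVP: the reaction energy shifts by +7.4 kcal/mol.

Within the class, over 261 counted steps, the median shift is +7.5 kcal/mol, with eight of ten between +6.1 kcal/mol and +9.0 kcal/mol; this step, one of those counted, lies inside that span.

As to a further step of the class, add 7.5 kcal/mol to the value at B3LYP-D3(BJ)/def2-SVP, and the result estimates that step's reaction energy at ωB97M-V/def2-TZVP; 1.5 kcal/mol is the margin, that span's farthest reach from its median; such a margin covers the move from one level to the other and says nothing of the error left at the second.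

Applied to this step, the rule turns 15.1 kcal/mol into 22.6 kcal/mol (plus 7.5 kcal/mol); the value computed at ωB97M-V/def2-TZVP is 22.5 kcal/mol, a gap of 0.1 kcal/mol, inside the margin.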